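Look at what is drawn: `CS[c:8]1o[cH:2][cH:4][cH:6]1.N#Cc1cccc([CH:7]=[O:5])c1>>CS[C@@:8]12O[C@@H:2]([CH:4]=[CH:6]1)[O:5][C@@H:7]2c1cccc(C#N)c1`. The furan `CS[c:8]1[cH:6][cH:4][cH:2]o1` carries a methylthio group on C8, and the ethyl member replaces it with an ethyl group on the same atom, in `CC[c:8]1[cH:6][cH:4][cH:2]o1`. What sits on the other reacting atoms? C2 carries a hydrogen and stands on the far side of the ring oxygen. C7 is the carbon of the aldehyde `N#Cc1cccc([CH:7]=[O:5])c1`, bearing a hydrogen and the benzene ring with its cyano group, and O5 is its oxygen. Two bonds form, C8-C7 and C2-O5. You can also read off the drawing that C7-O5 drops to a single bond, and that C6-C4 rises to a double bond. The product of the methylthio member is the bridged acetal `CS[C@@:8]12[CH:6]=[CH:4][C@@H:2]([O:5][C@@H:7]1c1cccc(C#N)c1)O2`. Both members go by the exo path, and the reacting atoms form a ring of six atoms at the transition state. Where, then, is the change? It stands directly on C8, an atom that gains a bond.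

What would you expect from the structures alone? The forecaster reasoned that the cyano group would make the carbonyl electron-poor, so a more electron-rich furan should have a lower barrier. An ethyl group on C8 should donate only weakly. The lone pairs of sulfur should conjugate into the ring and push harder toward C7. The forecaster concluded that the methylthio member should have the lower of the two barriers, and it guessed a definite size for the gap.

What follows is electronic energy at ωB97M-V/def2-TZVP on geometries from B3LYP-D3(BJ)/def2-SVP in the gas phase, with each barrier counted from the separated molecules, wherever nothing else is named. On the sign of the effect, the blind forecast that the methylthio member would have the lower barrier does not hold: the barrier in electronic energy above the separated molecules at ωB97M-V/def2-TZVP//B3LYP-D3(BJ)/def2-SVP in the gas phase for the methylthio member, 24.2 kcal/mol, is higher than that for the ethyl member, 22.7 kcal/mol. The blind forecast of 2.0 kcal/mol for the gap by which the methylthio member would lie below the other, both barriers taken in electronic energy above the separated molecules at ωB97M-V/def2-TZVP//B3LYP-D3(BJ)/def2-SVP in the gas phase, came out 3.5 kcal/mol too large. Member against member, the barrier in electronic energy above the separated molecules at ωB97M-V/def2-TZVP//B3LYP-D3(BJ)/def2-SVP in the gas phase of the methylthio member lies 1.5 kcal/mol above that of the ethyl member.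

Now open the two transition states, with one convention in hand. By bond order is meant the Wiberg bond order in the IAO basis, by charge the IAO charge, at B3LYP-D3(BJ)/def2-SVP. As for their place on the path, the transition state is central in both members. Your question starts at the carbon that bears the group: how far has C8-C7 come, set beside C2-O5? For the methylthio member, C2-O5 and C8-C7 are about equally far along at the transition state of the methylthio member. How evenly do the two bonds change in each member? Here the synchronicity at the transition state of the ethyl member, 0.90, is smaller than that at the transition state of the methylthio member, 0.99. Where do you find common ground? The two members are about the same in the mean share of their change in bond order that the two forming bonds have made, the charge on C2 and the charge on C7, all at the transition state.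

What about C8 itself? In the calculation, the charge on C8 at the transition state of the ethyl member, 0.18 e, is more positive than that at the transition state of the methylthio member, 0.04 e. On the aldehyde oxygen O5 you find -0.46 e on O5 at the transition state of the ethyl member and -0.44 e on O5 at the transition state of the methylthio member.

Where does the step end? The reaction energy in electronic energy between the separate, relaxed molecules of the two sides at ωB97M-V/def2-TZVP//B3LYP-D3(BJ)/def2-SVP in the gas phase for the ethyl member, 1.3 kcal/mol, and that for the methylthio member, 2.2 kcal/mol, are about the same. And the barriers at the level of the geometries? There, the barrier in electronic energy above the separated molecules at B3LYP-D3(BJ)/def2-SVP in the gas phase for the ethyl member, 22.2 kcal/mol, and that for the methylthio member, 22.2 kcal/mol, are about the same.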